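On seeing the two reactants, the forecaster thought of a four-membered arrangement of reacting atoms and expected it to be costly. The reactants are `C[C:4](O)=[O:5]` and `[H]/N=[CH:9]/C`, and the product is the single molecule `[H]/N=[C:9](/C)[O:5][CH:4](C)O`. Read off the drawings, C4-H9 forms, O5-C9 forms and C9-H9 breaks, while C4-O5 drops to a single bond. In the product C4 carries the methyl group, the hydroxyl group, the former H9 and O5, and C9 keeps its double bond to nitrogen.

The forecaster reasoned that a hydrogen shared between two carbons would sit badly with an oxygen that has to reach C9 in the same arrangement. It reasoned that the overlap in so tight a ring would be poor. The methyl group on C9 and the nitrogen lone pair were thought to give some help to the imine carbon. The forecaster judged C4 to be a weak acceptor of the hydrogen, because its hydroxyl and methyl groups would donate into the carbonyl group. From these points a high barrier was expected. The forecaster argued that giving up the carbonyl double bond should place the product above the reactants. The transition state should therefore be late, with the breaking bond to hydrogen expected to be stretched and the new bond to oxygen expected to be fairly short.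

The RGD1 data set reports no path followed from this saddle point at a DFT level; it assigned the saddle point to this reaction with a trained classifier. The saddle point and the energies are the set's: electronic energies at B3LYP-D3/TZVP in the gas phase, each side as the set optimised it, each molecule on its own. Ours, at B3LYP-D3(BJ)/def2-SVP on the set's geometries, are the bond orders (Wiberg, IAO basis) and the IAO charges.

At the saddle point the reacting atoms form a ring of four atoms: C4, O5, C9 and H9. For the new bond to oxygen the optimised structure has an O5-C9 distance of 1.92 Å at the transition state. On this distance, the forecast of 1.85 Å for O5-C9 is 0.07 Å shorter than the calculated value and counts as a hit. The bond that breaks shows a C9-H9 distance of 1.43 Å. The forecast of 1.40 Å for C9-H9 is 0.03 Å shorter than the calculated value and counts as a hit. The third side of the ring, the new bond to hydrogen, comes with a C4-H9 distance of 1.34 Å.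

The bond orders tell how much of each change has been made in this one picture. Among them are O5-C9 with a bond order of 0.34 and C9-H9 with a bond order of 0.35. Expressed as shares, O5-C9 has made 33% of its change in bond order, and C9-H9 has made 62% of its change in bond order. For the new bond to hydrogen, C4-H9 has made 51% of its change in bond order. The carbonyl bond appears as C4-O5 with a bond order of 1.19. Over the ring as a whole, on average the three forming and breaking bonds stand at 49% of their change in bond order. Regarding the position of the saddle point, the blind forecast that the transition state would be late does not hold: the saddle point is central.

The energies come next. The two sides of the reaction differ by a -10.5 kcal/mol reaction energy. At this level the product lies below the separate reactants, so the forecast that it would lie above them does not hold. For the back reaction the data set has a reverse barrier of 74.1 kcal/mol above the product. In the forward direction the calculation gives a barrier of 63.6 kcal/mol above the separate reactants. As to that height, the blind forecast of 52.0 kcal/mol for the barrier lies 11.6 kcal/mol under the calculated value.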